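Start at the reactant end of the path and trust the drawing alone: `COC(OC)[C@:7]([CH:2](OC)OC)([O-:3])[CH:8]=[O:4]>>COC(OC)[C:7](=[O:3])[C@@H:8]([CH:2](OC)OC)[O-:4]`. On the left, C7 bears four groups: the oxygen O3, which carries the negative charge, the aldehyde carbon C8, doubly bonded to O4, and two identical dimethoxymethyl groups. The label C2 picks out the carbon of one of those two groups; the other has no label and stays on C7 in the drawing. On the right, C7 is a ketone carbon, doubly bonded to O3, and C8 holds a hydrogen, C2 and O4, with the negative charge now on O4.

As drawn, from left to right, this step is an alpha-ketol rearrangement of an alkoxide, a carbon group passing from the carbinol carbon to the carbonyl carbon.

Compare the two sides atom by atom. C2-C8 forms and C7-C2 breaks. O3-C7 rises to a double bond, and C8-O4 drops to a single bond. The methoxy groups on C2 travel with it, and the hydrogen on C8 stays where it is. That much the drawing tells; heights it leaves open.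

A height needs its terms fixed: energies are given in electronic energy at B3LYP-D3(BJ)/ma-def2-SVP (with p functions on hydrogen) in a conductor-like polarizable continuum model of water, unless something else is named, and a barrier is counted from the minimum at the reactant end of the path; the geometries were optimised in that medium too. For the bonds, bond orders are Wiberg bond orders in the IAO basis and charges are IAO charges.

Where, then, does the transition state lie on the stretch in which C2-C8 and C7-C2 change? The transition state lies at 47% of the stretch of the path in which the bonds change. How high does it stand? The climb comes out as a barrier above the minimum at the reactant end of the path, in electronic energy at B3LYP-D3(BJ)/ma-def2-SVP (with p functions on hydrogen) in a conductor-like polarizable continuum model of water that comes to 19.9 kcal/mol. Beside it stands a barrier above the minimum at the reactant end of the path, in electronic energy at ωB97M-V/def2-TZVP//B3LYP-D3(BJ)/ma-def2-SVP (with p functions on hydrogen) in a conductor-like polarizable continuum model of water that comes to 24.8 kcal/mol. How far have the two bonds gone at that saddle point? The two forming and breaking bonds have made 48% of their change in bond order at the transition state, on average: by that measure (under 40% early, over 60% late) it is central; where it lies on the way, in per cent of the stretch, is another measure. The path runs in one stage.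

How far does C2 stand from C8 and from C7 at the middle of the stretch, and what are those two bonds worth there? The point at 50% of the stretch of the path in which the bonds change has an electronic energy at B3LYP-D3(BJ)/ma-def2-SVP (with p functions on hydrogen) in a conductor-like polarizable continuum model of water of 19.8 kcal/mol above the minimum at the reactant end of the path, with 2.20 Å for C2-C8 (bond order 0.31), 2.18 Å for C7-C2 (0.28).

How much of C7-C2 remains further along, and what has become of C2-C8? The point at 97% of that stretch has an energy of 5.3 kcal/mol, with 1.61 Å for C2-C8 (bond order 0.85), 2.32 Å for C7-C2 (0.03). The path goes on beyond the point at 97% of that stretch: the energy there is still 10.5 kcal/mol above the minimum at the product end of the path. The calculation gives a reaction energy of -5.2 kcal/mol between the minima at the two ends of the path, in electronic energy at B3LYP-D3(BJ)/ma-def2-SVP (with p functions on hydrogen) in a conductor-like polarizable continuum model of water.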